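The rings of `c1cc[c:6](cc1)[C:2]([N:4]([CH2:1]c1n(C)cnc1)[c:5]1cc(-c2cccc3ccccc32)c(C#N)cc1)=[O:3]`, case A, are an imidazole, a phenyl, a central benzene and a naphthalene. The imidazole carries a methyl group on a ring nitrogen, and the adjacent ring carbon bears the methylene C1, which leads to the amide nitrogen N4. N4 also holds the carbonyl carbon C2 and C5 of the central benzene. C2 bears the oxygen O3 and is joined to C6 of the phenyl ring. The central benzene has a nitrile across the ring from C5, and the carbon beside the nitrile holds the naphthalene, joined through a position next to its ring fusion.

In `c1cc(-c2cc[c:9](cc2)[N:8]([C:11](=[O:7])[C@@H:10]2C[C@H]2c2ccccc2)[CH2:12][C@H]2CNCCC2)ccc1`, case B, a biphenyl, a cyclopropane, a further phenyl and a piperidine surround the amide. C9 belongs to the inner ring of the biphenyl and lies across that ring from the outer phenyl. It is bonded to the amide nitrogen N8, which also holds the carbonyl carbon C11 and the methylene C12. C12 runs to a piperidine carbon once removed from the ring nitrogen. C11 bears the oxygen O7 and is joined to C10 of the cyclopropane, whose neighbouring ring carbon holds the phenyl.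

In each the step is a turn about the bond from carbon to nitrogen of an N-aryl amide. At both axes the nitrogen bears an aromatic ring and a methylene, and the carbonyl carbon bears its oxygen; the third group on that carbon differs, a phenyl in case A and a cyclopropane in case B. The neural network potential OrbMol v2 provided both energies and geometries. The geometry of the turn in case A can be read from the atoms around N4. C1 and C5 of case A trade places: C1 is on the side of O3 at the start, C5 at the end. C2-C6 of case A turns as well on the way, and N4-C5 of case A turns as well on the way. C2-N4 of case A is 1.39 Å at the start, 1.44 Å at the saddle point and 1.38 Å at the end. The scale is gas-phase electronic energy, from the starting minimum. The turn costs a climb of 11.5 kcal/mol to the saddle point for case A. A single starting conformer stands behind each barrier. Counted from the start, the final form of case A is 4.1 kcal/mol higher. The potential imitates ωB97M-V/def2-TZVPD.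

The account of case B takes the same order, with N8 as the pivot. The side of O7 of case B is held by C12 at the start and by C9 at the end. The group joined through C11-C10 of case B turns as well, and N8-C9 of case B turns as well on the way. At the saddle point C11-N8 of case B comes to 1.44 Å; it is 1.37 Å at the start and 1.38 Å at the end. This path passes a saddle point 17.5 kcal/mol above the start for case B. The end of case B lies 3.4 kcal/mol above the start. A single transition state was computed in each molecule, and more may exist. Set side by side, the climbs of the pair give the comparison. The barrier of case B is 6.0 kcal/mol higher than that of case A. Around the axes, the imidazole of case A and the piperidine of case B hang from the methylene, and the aromatic rings on N4 and N8 bear different groups. These are different molecules, so a gap in barrier need not come from the axis alone.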